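The forecaster had no number from the calculation. It could see the structures, the bonds that change, the level, the medium and what was asked. I start from the same drawing: `CC[C:8](CC)([CH2:4]C=O)[Se@@:2](C)=[O:7]>>CC[C:8](CC)=[CH:4]C=O.C[Se:2][OH:7]`.

The step drawn here, read from left to right, is a selenoxide syn elimination.

I read the atoms one at a time. C8 carries two ethyl groups, C4 and Se2. Se2 carries a methyl group and O7. C4 carries H4 and the aldehyde group. H4-O7 forms. H4-C4 breaks, and C8-Se2 breaks. C4-C8 rises to a double bond, and Se2-O7 drops to a single bond. The two products are `CCC(=CC=O)CC` and `C[Se]O`. That is all the drawing gives me.

Now the forecaster's reasoning, as it ran. The forecaster reasoned that H4 would be acidic next to the aldehyde carbonyl. It expected the forming double bond to be conjugated with that carbonyl, and it thought this conjugation would stabilize the transition state. The forecaster judged that C8-Se2 would be weak at the quaternary C8. It concluded that the barrier should be lower than for a plain alkyl selenoxide. The forecaster expected H4 to stand partway between C4 and O7. The forecaster expected C8-Se2 to be moderately stretched. It concluded that these two distances should put the transition state about midway along the path, central in shape.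

I write those guesses down and leave them there. Now I go to the calculation, one question at a time.

Energies come next, and unless the sentence names something else, read every energy as electronic energy with zero-point energy at ωB97M-V/def2-TZVP on geometries from B3LYP-D3(BJ)/def2-SVP in the gas phase and every barrier as measured from the reactant at its lowest located minimum. I begin with the two ends of the step, where the calculation gives a reaction energy that comes to -5.5 kcal/mol between the separate, relaxed molecules of the two sides, in electronic energy with zero-point energy at ωB97M-V/def2-TZVP//B3LYP-D3(BJ)/def2-SVP in the gas phase.

How high is the pass between them? The computed path has a barrier that comes to 9.0 kcal/mol above the reactant at its lowest located minimum, in electronic energy with zero-point energy at ωB97M-V/def2-TZVP//B3LYP-D3(BJ)/def2-SVP in the gas phase. The blind forecast of 16.0 kcal/mol for the barrier in electronic energy with zero-point energy above the reactant at its lowest located minimum at ωB97M-V/def2-TZVP//B3LYP-D3(BJ)/def2-SVP in the gas phase came out 7.0 kcal/mol too high.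

Now I stand at the saddle point itself. It has the aldehyde carbonyl s-cis to the forming C4-C8 double bond and carries a single imaginary frequency of 1152i cm-1. What moves in that mode? H4-O7 makes up 51% of the stretching of the three forming and breaking bonds in the imaginary mode, H4-C4 makes up 49% of the stretching of the three forming and breaking bonds in the imaginary mode, and C8-Se2 makes up 0% of the stretching of the three forming and breaking bonds in the imaginary mode.

Where does the hydrogen stand? On the oxygen side, the optimised structure has H4-O7 at 1.27 Å at the transition state, and the path ends with H4-O7 at 0.97 Å at the product end of the path. The blind forecast of 1.35 Å for H4-O7 at the transition state came out 0.08 Å too long, which counts as a hit.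

I check the carbon side of the same hydrogen. There the path runs from H4-C4 at 1.12 Å at the reactant end of the path to H4-C4 at 1.36 Å at the transition state.

Then the heavy atoms. The carbon-selenium bond runs from C8-Se2 at 2.08 Å at the reactant end of the path to C8-Se2 at 2.26 Å at the transition state. The forecast of 2.35 Å for C8-Se2 came out 0.09 Å too long, which counts as a hit.

The reacting atoms also have a dihedral to report, and the structure gives an angle H4-C4-C8-Se2 of -13° at the transition state.

Distances are done. I turn to the electrons, and bond orders are Wiberg bond orders in the IAO basis and charges are IAO charges, at B3LYP-D3(BJ)/def2-SVP. Selenium carries 1.02 e on Se2 at the reactant end of the path, then 0.83 e on Se2 at the transition state. The oxygen carries -0.86 e on O7 at the reactant end of the path, then -0.73 e on O7 at the transition state.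

Next I take the bond orders of the three bonds in the drawn change. The saddle point has an H4-O7 bond order of 0.42, an H4-C4 bond order of 0.45 and a C8-Se2 bond order of 0.62. The bond order of H4-C4 at the transition state, 0.45, is smaller than that of C8-Se2, 0.62. Between the two carbons stands a C4-C8 bond order of 1.14 at the transition state.

One question remains: where on the path does this structure stand? I take the bonds in turn. H4-O7 has covered 46% of the way to its product bond order. H4-C4 has covered 48% of the way to its product bond order. C8-Se2 has covered 20% of the way to its product bond order. Along the path H4-C4 and H4-O7 change together, and along the path H4-O7 changes before C8-Se2. On average the three forming and breaking bonds stand at 38% of their change in bond order at the transition state. The blind forecast that the transition state would be central does not hold: the saddle point is early.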